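`FC(F)(F)[C:5]#[N+:3][S-:1].CO[C@@H](C)[CH:9]=[O:2]`

The bonds at stake, named by their atoms, are C5-C9 and S1-O2, in the reaction `FC(F)(F)[C:5]#[N+:3][S-:1].CO[C@@H](C)[CH:9]=[O:2]>>CO[C@@H](C)[C@@H:9]1[C:5](C(F)(F)F)=[N:3][S:1][O:2]1`. As drawn, from left to right, this step is a 1,3-dipolar cycloaddition of a nitrile sulfide to a carbonyl group. This way round is one of two ways in which these two partners could add; calculation alone does not settle which way such partners take in an experiment. The nitrile sulfide `FC(F)(F)[C:5]#[N+:3][S-:1]` is a chain of C5, N3 and S1. C5 is triple-bonded to N3 and carries a trifluoromethyl group, N3 bears a formal positive charge, and the terminal S1 bears a formal negative charge. The partner `CO[C@@H](C)[CH:9]=[O:2]` is an aldehyde. Its carbonyl carbon C9 is double-bonded to O2, carries one hydrogen, and is attached to a stereocentre that bears a methoxy group, a methyl group and a hydrogen. Two bonds form: C5-C9 joins the carbon end of the nitrile sulfide to the carbonyl carbon, and S1-O2 joins its sulfur end to the carbonyl oxygen. C9-O2 drops to a single bond, and C5-N3, drawn triple in the reactant, is drawn double in the product. The product `CO[C@@H](C)[C@H:9]1[O:2][S:1][N:3]=[C:5]1C(F)(F)F` contains a new five-membered ring of O2, S1, N3, C5 and C9, with no formal charge on N3 or S1. C9 is now a ring stereocentre, drawn with one configuration. Counted from the separated molecules: electronic energies, gas phase, geometries from B3LYP-D3(BJ)/def2-SVP throughout. The barrier of this step: 5.3 kcal/mol at B3LYP-D3(BJ)/def2-SVP; 9.4 kcal/mol at ωB97M-V/def2-TZVP; the move, +4.1 kcal/mol. In its class the 52 steps computed alike have a median move of +3.0 kcal/mol; the middle eight tenths reach from +2.0 kcal/mol to +4.0 kcal/mol: this step lies over the upper end of that span. The class's median added to the barrier at B3LYP-D3(BJ)/def2-SVP estimates the barrier at ωB97M-V/def2-TZVP for a next step computed alike, 1.0 kcal/mol being the allowance: in eight of ten cases or more a counted step stayed within the allowance. If nothing is added, this step's barrier at B3LYP-D3(BJ)/def2-SVP is 4.1 kcal/mol off the one at ωB97M-V/def2-TZVP; the sum with the median is 8.3 kcal/mol, 1.1 kcal/mol the distance left: outside the allowance. None of the 52 steps counted is this step.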